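I start at the reactant end of the path, with every bond still as drawn. Here is the reaction: `C[C:1](C)(/[CH:5]=[CH:4]/C1CCC1)[O:6][C:3]#[N:7]>>C[C:1](C)=[CH:5][C@H:4](C1CCC1)[N:7]=[C:3]=[O:6]`. As drawn, from left to right, this step is a [3,3]-sigmatropic rearrangement of an allylic cyanate or thiocyanate to an isocyanate or isothiocyanate.

I read the left side atom by atom. C1 carries two methyl groups. It also carries O6 and C5. O6 has one more neighbour, C3. C3 is triple-bonded to N7, so the cyano group sits on oxygen. C5 is double-bonded to C4. C4 carries a four-membered carbon ring. That ring is drawn the same on the right side, and I leave it alone. The two methyl groups stay on C1 as well.

Now the right side. N7 sits on C4. C3 stands between N7 and O6, with a double bond to each. C1 is double-bonded to C5. C4 carries hydrogen, N7, C5 and the ring.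

I write down the changes. N7-C4 forms. O6-C1 breaks. C1-C5 rises to a double bond. C5-C4 drops to a single bond. C3-O6 rises to a double bond. N7-C3 drops to a double bond. At the transition state the reacting atoms C1, O6, C3, N7, C4 and C5 form a ring of six atoms.

I need my terms fixed for the walk along the path. In what follows, energies are given in electronic energy at B3LYP-D3(BJ)/def2-SVP in the gas phase and a barrier is counted from the minimum at the reactant end of the path, unless something else is named. Charges are IAO charges and bond orders are Wiberg bond orders in the IAO basis.

The atoms to watch are N7 and C4, then O6 and C1. 26% into the stretch of the path in which the bonds change, the electronic energy at B3LYP-D3(BJ)/def2-SVP in the gas phase stands at 7.3 kcal/mol above the minimum at the reactant end of the path; N7-C4 is 2.71 Å long (bond order 0.08), O6-C1 is 2.01 Å long (0.34).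

Where does the transition state lie? The transition state is reached at 34% of the stretch of the path in which the bonds change. Judged by how far the bond changes have come, the transition state is early.

How high does it stand? The calculation gives a 7.7 kcal/mol barrier in electronic energy above the minimum at the reactant end of the path at B3LYP-D3(BJ)/def2-SVP in the gas phase. Beside it stands a 13.6 kcal/mol barrier in electronic energy above the minimum at the reactant end of the path at ωB97M-V/def2-TZVP//B3LYP-D3(BJ)/def2-SVP in the gas phase.

Do O6-C1 and N7-C4 change together, or one after the other? Along the path N7-C4 lags behind O6-C1. How far apart do they run? O6-C1 has made half of its change by 22% of the stretch of the path in which the bonds change, and N7-C4 has made half of its change by 72% of that stretch. The path runs in two stages through a single transition state, with no minimum between them.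

Then I return to the same atoms, N7 and C4, O6 and C1. 100% into the stretch of the path in which the bonds change, the electronic energy at B3LYP-D3(BJ)/def2-SVP in the gas phase stands at 16.5 kcal/mol below the minimum at the reactant end of the path; N7-C4 is 1.54 Å long (bond order 0.85), O6-C1 is 2.78 Å long (0.01). From the point at 100% of that stretch the energy has 11.2 kcal/mol yet to fall to the minimum at the product end of the path. For the whole step I have a reaction energy that comes to -27.7 kcal/mol in electronic energy between the minima at the two ends of the path at B3LYP-D3(BJ)/def2-SVP in the gas phase.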